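Two small molecules meet here, and their substituents can be read straight off the drawings. In the nitrile oxide `Br[C:5]#[N+:4][O-:7]`, bromine sits on C5, and C5 is drawn with a triple bond to N4. N4 carries a formal positive charge and is bonded to O7, which carries a formal negative charge. The alkene `COC(=O)[CH:1]=[C:8](C)C` has its double bond between C1 and C8. C1 bears the methoxycarbonyl group and one hydrogen, while C8 bears two methyl groups and no hydrogen. The dipole ends in C5 and O7 and the alkene offers C1 and C8, so two pairings are open. One pairing joins C5 to C1 and O7 to C8: `Br[C:5]#[N+:4][O-:7].COC(=O)[CH:1]=[C:8](C)C>>COC(=O)[C@@H:1]1[C:5](Br)=[N:4][O:7][C:8]1(C)C`. This is the methoxycarbonyl-bearing carbon at carbon path, and its product has C1 bonded to C5 and the two methyl groups on the carbon bonded to O7. The other pairing joins C5 to C8 and O7 to C1: `Br[C:5]#[N+:4][O-:7].COC(=O)[CH:1]=[C:8](C)C>>COC(=O)[C@@H:1]1[O:7][N:4]=[C:5](Br)[C:8]1(C)C`. This is the methoxycarbonyl-bearing carbon at oxygen path, and in its product `COC(=O)[C@@H:1]1[O:7][N:4]=[C:5](Br)[C:8]1(C)C` C1 is bonded to O7 and the two methyl groups stand on the carbon next to C5. Two bonds form on each path. Each product holds a ring of five atoms, made up of C1, C5, N4, O7 and C8. In both products C1-C8 drops to a single bond, and C5 and N4 are drawn with a double bond.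

The forecaster reasoned that the oxygen end of the dipole would be the nucleophilic end and that the carbon end would be the electrophilic end. The ester on C1 should polarise the alkene, and that should match O7 to C8 and C5 to C1. The forecaster argued that the carbon end of the dipole should seek the less substituted alkene carbon. Putting C5 on C8 would press the bromine and the forming bond against the two methyl groups. The forecaster expected that the methoxycarbonyl-bearing carbon at carbon path would have the lower barrier. The size of the gap was guessed as well: the reversed orientation should carry a real penalty, but the small bromine should limit it.

Unless something else is named, barriers are counted from the separated molecules and given in electronic energy, in the gas phase, at ωB97M-V/def2-TZVP//B3LYP-D3(BJ)/def2-SVP. The blind forecast that the methoxycarbonyl-bearing carbon at carbon path would have the lower barrier holds: the barrier in electronic energy above the separated molecules at ωB97M-V/def2-TZVP//B3LYP-D3(BJ)/def2-SVP in the gas phase on the methoxycarbonyl-bearing carbon at oxygen path, 12.4 kcal/mol, is higher than that on the methoxycarbonyl-bearing carbon at carbon path, 9.4 kcal/mol. On the size of the gap, the blind forecast of 3.5 kcal/mol for the gap by which the methoxycarbonyl-bearing carbon at carbon path would lie below the other, both barriers taken in electronic energy above the separated molecules at ωB97M-V/def2-TZVP//B3LYP-D3(BJ)/def2-SVP in the gas phase, came out 0.5 kcal/mol too large, which counts as a hit.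

The transition states come next. At each of them the reacting atoms form a ring of five atoms, and the ester carbonyl on C1 is s-cis. How far have the new bonds come at these points? The bond orders are of Wiberg's kind, in the IAO basis, at B3LYP-D3(BJ)/def2-SVP. C5-C1 stands at 25% of its change in bond order at the transition state of the methoxycarbonyl-bearing carbon at carbon path, and O7-C8 stands at 22% of its change in bond order. On the other path, C5-C8 stands at 30% of its change in bond order at the transition state of the methoxycarbonyl-bearing carbon at oxygen path, and O7-C1 stands at 21% of its change in bond order. Placed along the reaction coordinate, the transition state is early in both paths. For the two new bonds as a pair, the mean share of their change in bond order that the two forming bonds have made at the transition state of the methoxycarbonyl-bearing carbon at carbon path, 23%, and that at the transition state of the methoxycarbonyl-bearing carbon at oxygen path, 25%, are about the same. On the balance between them, the synchronicity at the transition state of the methoxycarbonyl-bearing carbon at oxygen path, 0.82, is smaller than that at the transition state of the methoxycarbonyl-bearing carbon at carbon path, 0.95.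

With the two transition states set side by side, the methoxycarbonyl-bearing carbon at carbon path is favoured over the methoxycarbonyl-bearing carbon at oxygen path, of the paths computed. In figures, the barrier in electronic energy above the separated molecules at ωB97M-V/def2-TZVP//B3LYP-D3(BJ)/def2-SVP in the gas phase of the methoxycarbonyl-bearing carbon at oxygen path lies 3.0 kcal/mol above that of the methoxycarbonyl-bearing carbon at carbon path. Across the whole step, from the separate molecules to each product, the reaction energy in electronic energy between the separate, relaxed molecules of the two sides at ωB97M-V/def2-TZVP//B3LYP-D3(BJ)/def2-SVP in the gas phase on the methoxycarbonyl-bearing carbon at carbon path, -56.5 kcal/mol, is lower than that on the methoxycarbonyl-bearing carbon at oxygen path, -52.8 kcal/mol. A further pair of barriers comes from the level of the geometries themselves: the barrier in electronic energy above the separated molecules at B3LYP-D3(BJ)/def2-SVP in the gas phase on the methoxycarbonyl-bearing carbon at oxygen path, 7.0 kcal/mol, is higher than that on the methoxycarbonyl-bearing carbon at carbon path, 4.6 kcal/mol.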